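Let us take this slowly and begin with the two structures on the board: `Clc1ccc[n:1]c1.C[C:8](=[O:5])[O:6][OH:3]>>Clc1ccc[n+:1]([O-:3])c1.C[C:8]([OH:5])=[O:6]`. Start on the left, with the ring. It has six atoms, and N1 is the one nitrogen among them; on this side of the arrow N1 carries no hydrogen and no substituent. The chlorine stands on a ring carbon next but one to N1, with a single ring carbon in between. Now the second molecule. C8 carries a methyl group, is double-bonded to O5 and single-bonded to O6. O6 is joined to O3, and O3 carries H3. The chain runs from C8 through O6 and O3 to H3, and O5 stands on C8 as the carbonyl oxygen. On the right of the arrow, N1 carries O3, with a formal positive charge on N1 and a formal negative charge on O3, and O5 now carries the former H3, with C8 still bound to its methyl group.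

The step drawn here, read from left to right, is an oxidation of a pyridine at nitrogen to its N-oxide by a peracid.

Reading the two sides against each other, two bonds form, N1-O3 and H3-O5, and two break, O3-H3 and O3-O6. At the carbon, C8-O5 drops to a single bond and O6-C8 rises to a double bond. O3 is the atom to watch: it gives up H3 and O6 and takes up N1. The drawing leaves open how high the way is and in what sequence these bonds move.

To speak about that we need our conventions. Unless something else is named, an energy here is an electronic energy at B3LYP-D3(BJ)/def2-SVP in the gas phase, and a barrier is counted from the complex of the two partners. Bond orders are Wiberg bond orders in the IAO basis.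

With those on the board, we walk the path from the reactant end. Where does the transition state lie? The transition state lies at 49% of the stretch of the path in which the bonds change. How high is it? The calculation finds a barrier in electronic energy above the complex of the two partners at B3LYP-D3(BJ)/def2-SVP in the gas phase that comes to 27.1 kcal/mol. Beside that number stands a barrier in electronic energy above the complex of the two partners at ωB97M-V/def2-TZVP//B3LYP-D3(BJ)/def2-SVP in the gas phase that comes to 32.5 kcal/mol. How far have the bond changes come at that saddle point? Judged by how far the bond changes have come at the transition state, 32% on average (under 40% early, over 60% late), the transition state is early; the per cent of the stretch says where it lies on the way, which is another measure. Along the path the bonds change in one stage.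

Let us keep our eyes on O3 and its three neighbours, N1, H3 and O6. 50% into the stretch of the path in which the bonds change, the electronic energy at B3LYP-D3(BJ)/def2-SVP in the gas phase stands at 27.0 kcal/mol above the complex of the two partners; N1-O3 is 1.77 Å long (bond order 0.53), H3-O5 is 1.55 Å long (0.20), O3-H3 is 1.03 Å long (0.67), O3-O6 is 1.92 Å long (0.41). Do O3-O6 and O3-H3 change together or one after the other? Along the path O3-O6 changes before O3-H3. And H3-O5 against O3-O6? Along the path H3-O5 lags behind O3-O6.

We now turn to H3 with its two oxygens, O3 and O5, and to N1-O3. 98% into the stretch of the path in which the bonds change, the electronic energy at B3LYP-D3(BJ)/def2-SVP in the gas phase stands at 2.8 kcal/mol below the complex of the two partners; N1-O3 is 1.39 Å long (bond order 1.12), H3-O5 is 1.03 Å long (0.66), O3-H3 is 1.51 Å long (0.20), O3-O6 is 2.27 Å long (0.03). At 98% of that stretch the path is not yet at its end: the energy there lies 25.3 kcal/mol above the minimum at the product end of the path. Over the whole path we have a reaction energy in electronic energy between the minima at the two ends of the path at B3LYP-D3(BJ)/def2-SVP in the gas phase that comes to -28.1 kcal/mol.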